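`Fc1ccc([N:4]=[N+:3]=[N-:8])cc1.C/[CH:7]=[CH:2]\CC#N`

Student: If the cyanomethyl group on C2 of this alkene is swapped for a trifluoromethoxy group, what happens to the barrier of its reaction with the aryl azide?

Tutor: Let us begin with what the drawings show. Here is the cyanomethyl reaction, `Fc1ccc([N:4]=[N+:3]=[N-:8])cc1.C/[CH:7]=[CH:2]\CC#N>>C[C@H:7]1[N:8]=[N:3][N:4](c2ccc(F)cc2)[C@H:2]1CC#N`, and here is the trifluoromethoxy one, `Fc1ccc([N:4]=[N+:3]=[N-:8])cc1.C/[CH:7]=[CH:2]\OC(F)(F)F>>C[C@@H:7]1[N:8]=[N:3][N:4](c2ccc(F)cc2)[C@@H:2]1OC(F)(F)F`. Both members use one azide: N4 carries the fluorophenyl ring, and N8 is its terminal nitrogen. C7 carries a methyl group in both alkenes. Two bonds form, N4-C2 and N8-C7, and the product ring holds five atoms: N4, N3, N8, C7 and C2.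

The one change sits on C2, an atom that gains a bond. In the cyanomethyl member, a methylene joins C2 to the cyano group. In the trifluoromethoxy member, an oxygen stands directly on C2 and carries the trifluoromethyl group.

What would one expect before any calculation? From these structures the forecaster reasoned that the cyanomethyl alkene would behave like a plain dialkyl alkene, with its cyano group insulated by the methylene. It reasoned that such an alkene should match an aryl azide poorly. The oxygen of the other alkene was expected to conjugate with the double bond and polarize it. The forecaster thought that this polarized alkene would reach the transition state more easily. The forecaster concluded that the trifluoromethoxy member would have the lower barrier and put a figure on the gap.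

The setting, unless another is named: electronic energy, ωB97M-V/def2-TZVP//B3LYP-D3(BJ)/def2-SVP, the gas phase, with a barrier measured from the separated molecules. The blind forecast that the trifluoromethoxy member would have the lower barrier does not hold: the barrier in electronic energy above the separated molecules at ωB97M-V/def2-TZVP//B3LYP-D3(BJ)/def2-SVP in the gas phase for the trifluoromethoxy member, 20.8 kcal/mol, is higher than that for the cyanomethyl member, 19.0 kcal/mol. On the size of the gap, the blind forecast of 2.5 kcal/mol for the gap by which the trifluoromethoxy member would lie below the other, both barriers taken in electronic energy above the separated molecules at ωB97M-V/def2-TZVP//B3LYP-D3(BJ)/def2-SVP in the gas phase, came out 4.3 kcal/mol too large. For the swap on C2 itself, the barrier in electronic energy above the separated molecules at ωB97M-V/def2-TZVP//B3LYP-D3(BJ)/def2-SVP in the gas phase of the trifluoromethoxy member lies 1.8 kcal/mol above that of the cyanomethyl member.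

Now take the two transition states, where the reacting atoms form a ring of five atoms in each member. The bond to ask about is N4-C2, on the atom that carries the changed group, and then N8-C7, on the other alkene carbon. The bond orders are of Wiberg's kind, in the IAO basis, at B3LYP-D3(BJ)/def2-SVP. The two members are about the same in the mean share of their change in bond order that the two forming bonds have made, the share of its change in bond order that N4-C2 has made, the share of its change in bond order that N8-C7 has made and the synchronicity, all at the transition state. As for the position along the path, the transition state is early in both members.

The step ends in the ring products, `C[C@H]1N=NN(c2ccc(F)cc2)[C@H]1CC#N` and `C[C@@H]1N=NN(c2ccc(F)cc2)[C@@H]1OC(F)(F)F`. Setting these two beside their starting molecules, the reaction energy in electronic energy between the separate, relaxed molecules of the two sides at ωB97M-V/def2-TZVP//B3LYP-D3(BJ)/def2-SVP in the gas phase for the trifluoromethoxy member, -33.1 kcal/mol, is lower than that for the cyanomethyl member, -31.7 kcal/mol.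

Finally, at the geometries' own level, the barrier in electronic energy above the separated molecules at B3LYP-D3(BJ)/def2-SVP in the gas phase for the trifluoromethoxy member, 14.4 kcal/mol, is higher than that for the cyanomethyl member, 12.3 kcal/mol.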